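Read as drawn, the first reactant `C/[N+:6]([CH2-:1])=[CH:3]/[C:9](C)=[O:8]` carries a formally negative methylene carbon, C1, on a formally positive nitrogen, N6, which also bears a methyl group. The other carbon on N6 is C3, and C3 is joined to the carbonyl carbon C9 of an acetyl group, whose oxygen is O8. The second reactant `C[C:2]#[CH:4]` is an alkyne with one methyl-bearing carbon, C2, and one hydrogen-bearing carbon, C4. In the product `C[N:6]1[CH2:1][CH:4]=[C:2](C)[C@H:3]1[C:9](C)=[O:8]` the atoms N6, C1, C4, C2 and C3 make up a five-membered ring. Two bonds are new: C3-C2 forms, and C1-C4 forms. The methyl-bearing alkyne carbon thus ends up next to the carbon that holds the acetyl group, the N6-C3 double bond drops to a single bond, and the triple bond of the alkyne is left as the ring's double bond.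

The saddle point for this step has the acetyl carbonyl group s-cis to the reacting N6-C3 double bond, and it was optimised, like the minima on both sides, at B3LYP-D3(BJ)/def2-SVP. Every other level discussed below enters as a single-point energy on those optimised structures. Two questions are open. How high is the barrier at each of the levels applied to this saddle point? And by how much does each of them differ from the level that supplied the geometries?

The convention comes before any energy: barriers are counted from the separated molecules; unless something else is named they are given in electronic energy, in the gas phase, at B3LYP-D3(BJ)/def2-SVP. At the geometry's own level the cycloaddition has a 4.4 kcal/mol barrier in electronic energy above the separated molecules at B3LYP-D3(BJ)/def2-SVP in the gas phase. The first of the single points yields an 11.1 kcal/mol barrier in electronic energy above the separated molecules at B3LYP/6-31G(d)//B3LYP-D3(BJ)/def2-SVP in the gas phase. For the second single point the computed value is a 3.1 kcal/mol barrier in electronic energy above the separated molecules at B3LYP-D3(BJ)/6-31G(d)//B3LYP-D3(BJ)/def2-SVP in the gas phase. The third single point has as its result a 7.5 kcal/mol barrier in electronic energy above the separated molecules at B3LYP-D3(BJ)/def2-TZVP//B3LYP-D3(BJ)/def2-SVP in the gas phase. The remaining level returns a 6.7 kcal/mol barrier in electronic energy above the separated molecules at ωB97X-D/def2-SVP//B3LYP-D3(BJ)/def2-SVP in the gas phase.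

The reaction energies form a separate matter. For the geometry's own level the calculation finds a reaction energy in electronic energy between the separate, relaxed molecules of the two sides at B3LYP-D3(BJ)/def2-SVP in the gas phase that comes to -68.1 kcal/mol. Among the single points, one example is a reaction energy in electronic energy between the separate, relaxed molecules of the two sides at B3LYP-D3(BJ)/def2-TZVP//B3LYP-D3(BJ)/def2-SVP in the gas phase that comes to -60.7 kcal/mol.

What remains is the shift of each barrier, taken in the same order of levels. Set against B3LYP-D3(BJ)/def2-SVP, B3LYP/6-31G(d)//B3LYP-D3(BJ)/def2-SVP raises the barrier, counted from the separated molecules, by 6.7 kcal/mol, both in electronic energy in the gas phase. Set against B3LYP-D3(BJ)/def2-SVP, B3LYP-D3(BJ)/6-31G(d)//B3LYP-D3(BJ)/def2-SVP lowers the barrier, counted from the separated molecules, by 1.3 kcal/mol, both in electronic energy in the gas phase. Set against B3LYP-D3(BJ)/def2-SVP, B3LYP-D3(BJ)/def2-TZVP//B3LYP-D3(BJ)/def2-SVP raises the barrier, counted from the separated molecules, by 3.0 kcal/mol, both in electronic energy in the gas phase. Set against B3LYP-D3(BJ)/def2-SVP, ωB97X-D/def2-SVP//B3LYP-D3(BJ)/def2-SVP raises the barrier, counted from the separated molecules, by 2.3 kcal/mol, both in electronic energy in the gas phase.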